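Looking at `CC[S:6]([CH2:5][CH3:8])=[N:3]C(=O)CC#N>>[CH2:8]=[CH2:5].CC[S:6][NH:3]C(=O)CC#N`, which bonds have to be made and broken, and what stands on each side?

Two bonds break and one forms: H8-C8 and C5-S6 break, and H8-N3 forms. As drawn, from left to right, this step is a syn elimination of a sulfilimine over five centres, the nitrogen taking the beta hydrogen, giving an alkene and a sulfenamide.

The left side is one molecule, `CC[S:6]([CH2:5][CH3:8])=[N:3]C(=O)CC#N`. Its sulfur, S6, carries two ethyl groups and is drawn with a double bond to N3. One of those ethyl groups is the reacting one: C5 is its methylene carbon, bonded to S6, and C8 is its methyl carbon, which holds H8 and two further hydrogens. On the left, N3 bears no hydrogen; its other substituent is an acyl group, in which a carbonyl carbon is joined through a methylene carbon to a cyano group.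

The right side holds two molecules. One of them is ethene, `[CH2:8]=[CH2:5]`, in which C8-C5 rises to a double bond and each carbon is a methylene end. The other is the sulfenamide `CC[S:6][NH:3]C(=O)CC#N`, in which S6 has one ethyl group and the bond joining it to N3 is drawn single. Neither side carries a formal charge as drawn.

Both reaction energies are taken between the separate, relaxed molecules of the two sides, the reactant side's energy being taken off the product side's; throughout this class one molecule becomes two; a single level serves throughout, B3LYP-D3(BJ)/def2-SVP in the gas phase, for geometries and harmonic frequencies too. The electronic reaction energy of this step, 0.0 kcal/mol, becomes -2.3 kcal/mol with zero-point energy: the correction amounts to -2.3 kcal/mol. Splitting one molecule into two turns some vibrations into free motion; each vibration holds zero-point energy even at absolute zero, and the product side carries less of that energy: the shortfall is the correction. Whatever the class, over 8,900 computed steps in which one molecule becomes two, the largest with 27 non-hydrogen atoms, the corrections have -3.7 kcal/mol as their median, and four in five of them lie from -5.0 kcal/mol to -2.4 kcal/mol; without a class to go by, the rule by the count of molecules gives the estimate: the electronic reaction energy less 3.7 kcal/mol, with a margin of 1.3 kcal/mol. Among 95 counted steps of this class the median correction is -2.6 kcal/mol; -3.0 kcal/mol to -2.3 kcal/mol holds four in five; this step lies at the upper end of that range. The reaction energy with zero-point energy of a further step of this class is estimated as its electronic reaction energy less 2.6 kcal/mol, the margin being 0.4 kcal/mol (how far that range reaches from its median: at least four in five of the counted steps stay within that margin); what the margin covers is the correction's spread, not the error of a reaction energy. This step by the count of molecules: -3.7 kcal/mol, against -2.3 kcal/mol from the calculation, a gap of 1.4 kcal/mol, outside the count's margin of 1.3 kcal/mol. By the class's median, 0.0 kcal/mol less 2.6 kcal/mol, the estimate for this step is -2.6 kcal/mol: a gap of 0.3 kcal/mol to the computed -2.3 kcal/mol, inside the class's margin of 0.4 kcal/mol; of the two the class's rule lands nearer. With the geometries unchanged, a better level, ωB97M-V/def2-TZVP, gives this step an electronic reaction energy of +5.1 kcal/mol. With zero-point energy that makes +2.8 kcal/mol, which is uphill, not downhill.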